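`O=[C:5]=[CH:8]C(F)(F)F.O=[C:2]=[CH:7]C(F)(F)F`

Two ketenes meet, and the groups on their carbons can be read straight off the drawing. One partner is the same throughout, `O=C=CC(F)(F)F`: its central carbon is C2, and its terminal carbon C7 bears a trifluoromethyl group. The other partner has the central carbon C5 and the terminal carbon C8. C8 bears a methyl group in `C[CH:8]=[C:5]=O`, the methyl member, and a trifluoromethyl group in `O=C=CC(F)(F)F`, the trifluoromethyl member.

Which bonds change? C8-C2 forms and C5-C7 forms, while C8-C5 drops to a single bond and C7-C2 drops to a single bond. The product is a four-membered ring with two carbonyl groups across from each other, `C[C@H:8]1[C:5](=O)[C@H:7](C(F)(F)F)[C:2]1=O` in the methyl member and `O=[C:2]1[C@H:8](C(F)(F)F)[C:5](=O)[C@H:7]1C(F)(F)F` in the trifluoromethyl member. The one change stands directly on C8, an atom that gains a bond.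

What should that group do to the barrier? The forecaster reasoned that the terminal carbon C8 would be the nucleophilic end and the central carbon C2 the electrophilic end. It thought that a methyl group would push electron density toward C8 and make it a better nucleophile for attacking C2. The forecaster pictured C2 as already strongly electrophilic with the trifluoromethyl group next to it. The forecaster argued that both terminal carbons in the trifluoromethyl member would be depleted and that neither would be a willing nucleophile. The forecaster concluded that the methyl member would have the lower barrier and put a figure on the gap between the two.

Energies are given in electronic energy at ωB97M-V/def2-TZVP//B3LYP-D3(BJ)/def2-SVP in the gas phase, unless something else is named, and a barrier is counted from the separated molecules. The blind forecast that the methyl member would have the lower barrier holds: the barrier in electronic energy above the separated molecules at ωB97M-V/def2-TZVP//B3LYP-D3(BJ)/def2-SVP in the gas phase for the methyl member, 15.8 kcal/mol, is lower than that for the trifluoromethyl member, 25.1 kcal/mol. As for the size of the gap, the blind forecast of 5.0 kcal/mol for the gap by which the methyl member would lie below the other, both barriers taken in electronic energy above the separated molecules at ωB97M-V/def2-TZVP//B3LYP-D3(BJ)/def2-SVP in the gas phase, came out 4.3 kcal/mol too small. From methyl to trifluoromethyl on C8, the barrier in electronic energy above the separated molecules at ωB97M-V/def2-TZVP//B3LYP-D3(BJ)/def2-SVP in the gas phase of the trifluoromethyl member lies 9.3 kcal/mol above that of the methyl member.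

How far has the bond at the varied carbon come at each transition state? Bond orders are Wiberg bond orders in the IAO basis, at B3LYP-D3(BJ)/def2-SVP. C8-C2 forms at the atom that carries the varied group. In length, C8-C2 at the transition state of the methyl member, 1.66 Å, is shorter than that bond at the transition state of the trifluoromethyl member, 1.73 Å. In bond order, the share of its change in bond order that C8-C2 has made at the transition state of the methyl member, 77%, is larger than that at the transition state of the trifluoromethyl member, 70%.

What of the other new bond, C5-C7, at the far side of the ring? The two members are about the same in the C5-C7 distance and the share of its change in bond order that C5-C7 has made, all at the transition state.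

How do the two new bonds stand to each other within one transition state? C8-C2 is further along than C5-C7 at the transition state of the methyl member. At the transition state of the trifluoromethyl member, C5-C7 is less advanced than C8-C2. Along the path as a whole, the transition state is central in both members.

Where does the step end? The reaction energy in electronic energy between the separate, relaxed molecules of the two sides at ωB97M-V/def2-TZVP//B3LYP-D3(BJ)/def2-SVP in the gas phase for the trifluoromethyl member, -21.1 kcal/mol, is higher than that for the methyl member, -26.4 kcal/mol.

Does the C8-C2 distance at the transition state go along with the barrier?

In this pair the lower barrier in electronic energy above the separated molecules at ωB97M-V/def2-TZVP//B3LYP-D3(BJ)/def2-SVP in the gas phase goes with the shorter C8-C2 distance at the transition state.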